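Every bond in this molecule survives the step: the same atoms stay joined, the ethyl ester stays on its ring carbon, the ethyl group stays on its ring nitrogen, and the drawing at the end is the drawing at the start. Here is the molecule: `O(C(c1nn(CC)c(c2[n:1][n:9]([c:3](c12)[CH3:4])-[c:8]1[c:2]([Cl:5])ccc[c:7]1[Cl:6])=O)=O)CC`. Find the bond N9-C8. It ties a five-membered ring, fused to a six-membered ring that holds two nitrogens and a carbonyl, to a benzene ring that carries two chlorines. What happens here is a rotation around the bond linking two aromatic rings, through the flat form. Keep the atom labels in view, for you will need them throughout. Both energies and geometries were computed with OrbMol v2, which is a neural network potential. What sits beside the axis? Of the four atoms beside the axis, C7 bears a chlorine, C2 bears a chlorine, C3 bears a methyl group and N1 is bare.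

The forecaster worked from the drawing and the motion alone. The forecaster took the starting form to hold the rings essentially perpendicular, with each chlorine clear of the methyl on C3 and of the lone pair on N1, and judged that N9 offered little conjugation worth keeping against such crowding; the local symmetry of the dichlorophenyl ring about the axis suggested only a slight departure from a right angle. The flat form looked costly on both edges: Cl5 was driven into the methyl, the dominant clash though softened by rotation of the methyl hydrogens, while Cl6 met the lone pair on N1 for a moderate penalty. Relief was sought in the five-membered ring, whose wide exterior angles splayed the methyl and N1 away from the chlorines, and in bond bending and in-plane shearing of the aryl ring. The ester was thought to buttress the methyl only weakly, and the conjugation regained when flat was thought to repay little. With a lone pair standing in for one ortho group on a five-membered ring, the forecaster settled on a barrier that was high but below that of six-membered biaryls with every ortho site filled.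

Now turn to the calculation itself. The potential approximates ωB97M-V in def2-TZVPD. Which edges meet on the way over? At the saddle point C3 faces C2 and N1 faces C7. At the saddle point the twist of one ring against the other comes to 10°; it is about 85° before the turn and about 85° after the turn. At the transition state the torsion C3-N9-C8-C7 comes to 172°. How did the forecast for the starting twist fare? The guess of 87° for the twist at the start was about 2° too wide. What touches what on each edge? Where C3 passes C2, the nearest approach is H4···Cl5 at 2.52 Å. On the edge where N1 faces C7, the closest contact at the transition state is N1···Cl6 at 2.69 Å. And how does the frame give way? The angle C3-N9-C8 passes from 127° through 137° in the transition structure to 127°. N9-C8 moves from 1.42 Å before the turn to 1.45 Å at the saddle point and to 1.42 Å after the turn. What does the whole turn cost? Barriers start from the starting form, as gas-phase electronic energy. The step demands a 35.6 kcal/mol barrier. The path was followed from a single starting conformer. How do the two ends compare? End minus start is 0.1 kcal/mol, too little to call one the lower. What of the opposite sense of turning? One ring is symmetric about the axis in the drawing, so a turn in the opposite sense brings equivalent atoms together; it was not computed. And the forecast of the cost? The forecast of 20.0 kcal/mol for the barrier turned out 15.6 kcal/mol too low.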